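How high is the barrier of this step, and how far does the number differ from one level of theory to another?

Let us start with the structures as drawn, and with the reaction itself: `COC[S:3]C.Fc1cc(F)cc([C:9](=[O:7])[O:2][OH:5])c1>>COC[S@:3](C)=[O:5].Fc1cc(F)cc([C:9]([OH:7])=[O:2])c1`. On the left, S3 carries a methyl group and a methoxymethyl group. The oxygen of that second group is bonded to no reacting atom. In the partner, O5 is bonded to O2 and to H5, and O2 is bonded to C9. C9 also carries the doubly bonded O7 and a benzene ring with two fluorine atoms, neither of them on a ring carbon next to the one that holds C9.

The step drawn here, read from left to right, is an oxidation of a sulfide or thiophene at sulfur by a peracid.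

Now read across the arrow. S3-O5 forms, O5-O2 breaks, O5-H5 breaks and H5-O7 forms. O2-C9 rises to a double bond, and C9-O7 drops to a single bond. On the right, S3 keeps its methyl and methoxymethyl groups, and the former H5 sits on O7.

The saddle point and the minima on both sides were optimised at B3LYP-D3(BJ)/def2-SVP in the gas phase, and every other level here is a single point on those geometries. Two questions are open: how high does the saddle point stand at the geometry's own level, and what does each other level give?

Energies are given in electronic energy at B3LYP-D3(BJ)/def2-SVP in the gas phase, unless something else is named, and a barrier is counted from the separated molecules. For the geometry's own level, the calculation finds a barrier of 3.3 kcal/mol in electronic energy above the separated molecules at B3LYP-D3(BJ)/def2-SVP in the gas phase. Across the whole step there is a reaction energy of -29.6 kcal/mol in electronic energy between the separate, relaxed molecules of the two sides at B3LYP-D3(BJ)/def2-SVP in the gas phase.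

What part does the dispersion term play? At B3LYP-D3(BJ)/def2-SVP, in electronic energy, the D3(BJ) dispersion term lowers the barrier, counted from the separated molecules, by 3.8 kcal/mol. With that term removed, the same geometries carry a barrier of 7.1 kcal/mol in electronic energy above the separated molecules at B3LYP/def2-SVP//B3LYP-D3(BJ)/def2-SVP in the gas phase. The same level has a reaction energy of -28.5 kcal/mol in electronic energy between the separate, relaxed molecules of the two sides at B3LYP/def2-SVP//B3LYP-D3(BJ)/def2-SVP in the gas phase.

What does another functional give, one basis set after the other? The first of this pair has a barrier of 16.9 kcal/mol in electronic energy above the separated molecules at M06-2X/6-31G(d)//B3LYP-D3(BJ)/def2-SVP in the gas phase. Its companion figure for the whole step is a reaction energy of -29.4 kcal/mol in electronic energy between the separate, relaxed molecules of the two sides at M06-2X/6-31G(d)//B3LYP-D3(BJ)/def2-SVP in the gas phase. In electronic energy in the gas phase, the change from B3LYP-D3(BJ)/def2-SVP to M06-2X/6-31G(d)//B3LYP-D3(BJ)/def2-SVP raises the barrier, counted from the separated molecules, by 13.6 kcal/mol.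

The second basis set of the pair brings a barrier of 18.0 kcal/mol in electronic energy above the separated molecules at M06-2X/def2-TZVP//B3LYP-D3(BJ)/def2-SVP in the gas phase. For the whole step it brings a reaction energy of -42.4 kcal/mol in electronic energy between the separate, relaxed molecules of the two sides at M06-2X/def2-TZVP//B3LYP-D3(BJ)/def2-SVP in the gas phase. In electronic energy in the gas phase, the change from B3LYP-D3(BJ)/def2-SVP to M06-2X/def2-TZVP//B3LYP-D3(BJ)/def2-SVP raises the barrier, counted from the separated molecules, by 14.7 kcal/mol.

And the third functional, again with two basis sets? Here the pair opens with a barrier of 11.5 kcal/mol in electronic energy above the separated molecules at ωB97X-D/6-311+G(d,p)//B3LYP-D3(BJ)/def2-SVP in the gas phase. The step as a whole comes out with a reaction energy of -33.3 kcal/mol in electronic energy between the separate, relaxed molecules of the two sides at ωB97X-D/6-311+G(d,p)//B3LYP-D3(BJ)/def2-SVP in the gas phase. In electronic energy in the gas phase, the change from B3LYP-D3(BJ)/def2-SVP to ωB97X-D/6-311+G(d,p)//B3LYP-D3(BJ)/def2-SVP raises the barrier, counted from the separated molecules, by 8.2 kcal/mol.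

The last level on those geometries has a barrier of 14.6 kcal/mol in electronic energy above the separated molecules at ωB97X-D/def2-TZVP//B3LYP-D3(BJ)/def2-SVP in the gas phase. It closes the step with a reaction energy of -43.5 kcal/mol in electronic energy between the separate, relaxed molecules of the two sides at ωB97X-D/def2-TZVP//B3LYP-D3(BJ)/def2-SVP in the gas phase. In electronic energy in the gas phase, the change from B3LYP-D3(BJ)/def2-SVP to ωB97X-D/def2-TZVP//B3LYP-D3(BJ)/def2-SVP raises the barrier, counted from the separated molecules, by 11.3 kcal/mol.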